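The atoms that react stand in two small molecules, an acetoxy-substituted pyridine and peracetic acid, and the drawing shows what each carries at those atoms: `CC(=O)Oc1cc[n:6]cc1.C[C:5](=[O:1])[O:2][OH:7]>>CC(=O)Oc1cc[n+:6]([O-:7])cc1.C[C:5]([OH:1])=[O:2]`. As drawn, from left to right, this step is an oxidation of a pyridine at nitrogen to its N-oxide by a peracid.

In the pyridine, N6 is a ring atom whose only neighbours are two ring carbons, each of which bears a hydrogen. The acetoxy group stands on the ring carbon opposite N6 and is joined to it through its ester oxygen. In peracetic acid, C5 carries a methyl group, a double bond to O1 and a single bond to O2. Of the three oxygens, O1 and O2 stand on C5, while O7 is bound to O2 and bears H7. On the side of N6, N6-O7 forms as a new bond and O7-O2 breaks. H7 passes from O7 to O1: O7-H7 breaks and H7-O1 forms as a new bond. At the carboxyl carbon, C5-O1 drops to a single bond and O2-C5 rises to a double bond. In `C[C:5]([OH:1])=[O:2]`, O1 is the hydroxyl oxygen and O2 the carbonyl oxygen, the role that O1 had in the peracid. In `CC(=O)Oc1cc[n+:6]([O-:7])cc1`, N6 carries a formal positive charge, and O7, bound to N6 alone, carries a formal negative charge.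

A solvent model enters by single points alone, on the geometries optimised in the gas phase; one level serves throughout, B3LYP-D3(BJ)/def2-SVP, and the energies are electronic; the zero of every barrier is the separated molecules. This step's barrier is 12.6 kcal/mol in the gas phase and 7.4 kcal/mol in a conductor-like polarizable continuum model of acetonitrile, and the shift is -5.2 kcal/mol. Across the 56 steps counted in this class, this change of medium moves the barrier by -4.6 kcal/mol in the median; -5.3 kcal/mol to -3.6 kcal/mol covers eight of ten steps; this step, itself counted, lies within that span. If a further step of this class is in question, the class's rule gives that step's barrier in the conductor-like model of acetonitrile as the one in the gas phase less 4.6 kcal/mol, the margin being 1.0 kcal/mol, the span's greatest distance from the median; that margin is on the change of medium alone. With this step's own numbers the rule reads 12.6 kcal/mol less 4.6 kcal/mol, or 8.0 kcal/mol; the calculation in the conductor-like model of acetonitrile gives 7.4 kcal/mol, a distance of 0.6 kcal/mol, inside the margin; with nothing taken off the gap would be 5.2 kcal/mol.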